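You ask: when this trifluoromethyl diene meets this aldehyde, how many ways can the two join, how high is each barrier, and how far have the new bonds come at each transition state?

Let us begin with the drawings. The diene is `FC(F)(F)[C:4]([CH:6]=[CH2:5])=[CH2:9]`. C4 carries the trifluoromethyl group and is doubly bonded to the methylene end C9. A single bond joins C4 to C6, and C6 is doubly bonded to the other methylene end, C5. The aldehyde is `Fc1cccc(C[CH:7]=[O:2])c1`. Its carbon C7 bears one hydrogen, the oxygen O2, and a methylene leading to a fluorine-bearing benzene ring.

Two new bonds close a ring of six atoms, and the aldehyde can lie along the diene in two senses. Joining C7 to C5 and O2 to C9 gives the para ring: `FC(F)(F)[C:4]([CH:6]=[CH2:5])=[CH2:9].Fc1cccc(C[CH:7]=[O:2])c1>>Fc1cccc(C[C@H:7]2[CH2:5][CH:6]=[C:4](C(F)(F)F)[CH2:9][O:2]2)c1`. Joining C7 to C9 and O2 to C5 gives the meta ring: `FC(F)(F)[C:4]([CH:6]=[CH2:5])=[CH2:9].Fc1cccc(C[CH:7]=[O:2])c1>>Fc1cccc(C[C@H:7]2[CH2:9][C:4](C(F)(F)F)=[CH:6][CH2:5][O:2]2)c1`. So C5-C7 and C9-O2 form on the para paths, while C9-C7 and C5-O2 form on the meta paths. In both rings C7-O2, C4-C9 and C5-C6 drop to single bonds and C6-C4 rises to a double bond. Each ring can be reached in two ways, named endo and exo, which gives four paths: endo para, endo meta, exo meta and exo para.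

The forecaster reasoned that charge would develop in the diene as C7 attaches. The forecaster reasoned that attack at C5 would leave the trifluoromethyl group on the central carbon of an allyl-like array, where it should hurt least. It reasoned that the small oxygen would then close onto C9 beside that group. The forecaster expected that the para paths would have the lower barriers, since the meta paths would put the trifluoromethyl group on a terminal position and bring the benzyl-bearing carbon right beside it. The forecaster thought that the benzyl group had no conjugating orbital to offer, and it judged that exo would lie below endo within each pair.

Unless something else is named, barriers are counted from the separated molecules and given in electronic energy, in the gas phase, at ωB97M-V/def2-TZVP//B3LYP-D3(BJ)/def2-SVP. As for the four barriers, the blind forecast that the barriers would rise in the order the exo para path, the endo para path, the exo meta path and the endo meta path does not hold: in rising order of the barrier in electronic energy above the separated molecules at ωB97M-V/def2-TZVP//B3LYP-D3(BJ)/def2-SVP in the gas phase: the endo para path, 21.5 kcal/mol; the exo para path, 23.1 kcal/mol, and the endo meta path, 23.7 kcal/mol, and the exo meta path, 24.1 kcal/mol, about the same.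

Within the para pair, the endo para path is favoured over the exo para path, of the paths computed. In the calculation, the barrier in electronic energy above the separated molecules at ωB97M-V/def2-TZVP//B3LYP-D3(BJ)/def2-SVP in the gas phase of the exo para path lies 1.6 kcal/mol above that of the endo para path. Turning to the meta paths, the barrier in electronic energy above the separated molecules at ωB97M-V/def2-TZVP//B3LYP-D3(BJ)/def2-SVP in the gas phase of the endo para path lies 2.2 kcal/mol below that of the endo meta path. Likewise, the barrier in electronic energy above the separated molecules at ωB97M-V/def2-TZVP//B3LYP-D3(BJ)/def2-SVP in the gas phase of the endo para path lies 2.6 kcal/mol below that of the exo meta path. Across the four paths the calculation has a range of 2.6 kcal/mol between the lowest and the highest value of the barrier in electronic energy above the separated molecules at ωB97M-V/def2-TZVP//B3LYP-D3(BJ)/def2-SVP in the gas phase in the series.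

How far have the new bonds come at these saddle points? The bond orders are of Wiberg's kind, in the IAO basis, at B3LYP-D3(BJ)/def2-SVP. In the optimised structures, the transition state is central in all four paths. On the endo para path, C5-C7 stands at 45% of its change in bond order at the transition state of the endo para path, and C9-O2 stands at 41% of its change in bond order. That structure has a synchronicity of 0.95 at the transition state of the endo para path. On the endo meta path, C9-C7 stands at 44% of its change in bond order at the transition state of the endo meta path, and C5-O2 stands at 38% of its change in bond order. That structure has a synchronicity of 0.94 at the transition state of the endo meta path. On the exo meta path, C9-C7 stands at 45% of its change in bond order at the transition state of the exo meta path, and C5-O2 stands at 36% of its change in bond order. That structure has a synchronicity of 0.89 at the transition state of the exo meta path. On the exo para path, C5-C7 stands at 45% of its change in bond order at the transition state of the exo para path, and C9-O2 stands at 38% of its change in bond order. That structure has a synchronicity of 0.92 at the transition state of the exo para path.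

That leaves the rings themselves. For the products, the calculation has a reaction energy on the endo para path of -31.2 kcal/mol in electronic energy between the separate, relaxed molecules of the two sides at ωB97M-V/def2-TZVP//B3LYP-D3(BJ)/def2-SVP in the gas phase. Next comes a reaction energy on the endo meta path of -32.1 kcal/mol in electronic energy between the separate, relaxed molecules of the two sides at ωB97M-V/def2-TZVP//B3LYP-D3(BJ)/def2-SVP in the gas phase. Beside it stand a reaction energy on the exo meta path of -31.7 kcal/mol in electronic energy between the separate, relaxed molecules of the two sides at ωB97M-V/def2-TZVP//B3LYP-D3(BJ)/def2-SVP in the gas phase and a reaction energy on the exo para path of -30.9 kcal/mol in electronic energy between the separate, relaxed molecules of the two sides at ωB97M-V/def2-TZVP//B3LYP-D3(BJ)/def2-SVP in the gas phase.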